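What happens, atom by atom, when this ring loses its two nitrogens?

Start with the groups in the reaction as drawn, `COC(OC)[C:8]1=[C:1](OC)[CH2:7][N:9]=[N:5][CH2:4]1>>COC(OC)[C:8]([C:1](OC)=[CH2:7])=[CH2:4].[N:5]#[N:9]`: the ring carbon C8 bears a dimethoxymethyl group, and its neighbour C1 bears a methoxy group.

The step drawn here, read from left to right, is a retro-Diels-Alder loss of dinitrogen from a 3,6-dihydropyridazine to a diene.

The reactant `CO[C:1]1=[C:8](C(OC)OC)[CH2:4][N:5]=[N:9][CH2:7]1` is a six-membered ring of C8, C1, C7, N9, N5 and C4, with one double bond between C8 and C1 and another between N9 and N5. The two methylene carbons of the ring each link a nitrogen to a substituted carbon: C7 joins N9 to C1, and C4 joins N5 to C8. Two bonds break, C4-N5 and C7-N9, and the ring opens. N9-N5 rises to a triple bond in the dinitrogen molecule `N#N`. C4-C8 rises to a double bond, C1-C7 rises to a double bond, and C8-C1 drops to a single bond. The diene `[CH2:7]=[C:1](OC)[C:8](=[CH2:4])C(OC)OC` has C4 and C7 as its methylene ends and C8 and C1 as its inner carbons.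

All barriers rest on electronic energies from B3LYP-D3(BJ)/def2-SVP; every structure stays as optimised in the gas phase; a solvent model changes the energy alone; each barrier stands above the reactant at its lowest located minimum. From the gas phase to a conductor-like polarizable continuum model of acetonitrile this step's barrier goes from 9.9 kcal/mol to 11.8 kcal/mol; the shift with the change of medium is +1.9 kcal/mol. Across the 345 steps counted in this class, the shift of the barrier has +1.9 kcal/mol as its median and +0.8 kcal/mol to +2.3 kcal/mol as the span of eight in ten; this step is one of the counted; it lies within that span. Turning to a further step of this class, add 1.9 kcal/mol to its barrier in the gas phase to estimate the one in the conductor-like model of acetonitrile, in most cases within 1.1 kcal/mol, the span's greatest distance from the median; that margin is on the change of medium alone; at 1.1 kcal/mol the margin is over half of the median's 1.9 kcal/mol: the rule says which way the barrier shifts rather than how far. For the step at hand, 9.9 kcal/mol plus 1.9 kcal/mol gives 11.8 kcal/mol, the very value computed in the conductor-like model of acetonitrile, to the tenth; the barrier in the gas phase, left as it is, lies 1.9 kcal/mol from the value computed in the conductor-like model of acetonitrile.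

How often such an estimate holds was counted on some computed cases of the class; for further cases it may hold less often.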